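Question: how far along its path does the saddle point of this step lie, how does that go with the reaction energy, and does the step stand with its class?

At the reactant end of the path every bond is still as drawn on the left of the reaction, which reads `CCC(=O)[C:7]1=[CH:2][CH2:8][S:3](=O)(=O)[CH2:5][CH:9]=[CH:4]1>>CCC(=O)/[C:7]([CH:2]=[CH2:8])=[CH:4]/[CH:9]=[CH2:5].O=[S:3]=O`. The step drawn here, read from left to right, is a cheletropic loss of sulfur dioxide from a 2,7-dihydrothiepine 1,1-dioxide to a hexa-1,3,5-triene whose middle double bond is cis along the chain.

The left side is one neutral molecule, `CCC(=O)[C:7]1=[CH:2][CH2:8][S:3](=O)(=O)[CH2:5][CH:9]=[CH:4]1`, built on a seven-membered ring of six carbon atoms and one sulfur atom. Going round the ring from S3, one meets C8, C2, C7, C4, C9 and C5, and C5 is bonded back to S3. The ring holds two carbon-carbon double bonds, C2-C7 and C4-C9, and a single bond, C7-C4, joins them. S3 carries two oxygen atoms, and the carbons on either side of it, C8 and C5, are methylene groups with two hydrogens each. C2, C4 and C9 carry one hydrogen each.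

C7 carries the one substituent on the ring, a propanoyl group: its ketone carbonyl carbon is bonded directly to C7, and an ethyl group stands on the far side of that carbonyl. This group makes the two sides of the ring differ. C2 alone stands between C7 and C8, whereas C4 and C9 stand between C7 and C5.

Two bonds break in this step, C8-S3 and C5-S3, and both of them are bonds to the sulfur. S3 leaves with its two oxygen atoms as sulfur dioxide, `O=S=O`. The six ring carbons stay joined as an open chain running C8, C2, C7, C4, C9, C5. Along that chain C8-C2 rises to a double bond, C7-C4 rises to a double bond and C9-C5 rises to a double bond, while C2-C7 drops to a single bond and C4-C9 drops to a single bond.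

The right side is therefore the triene `[CH2:5]=[CH:9]/[CH:4]=[C:7](\[CH:2]=[CH2:8])C(=O)CC`, with three double bonds alternating with two single bonds. C8 and C5 are now its two methylene ends. The propanoyl group stays on C7, which is now a carbon of the middle double bond and also carries the vinyl group made of C2 and C8.

Counted from the minimum at the reactant end of the path, the energies are electronic, at B3LYP-D3(BJ)/def2-SVP in the gas phase; how far a bond has come is measured by the share made of its change in Wiberg bond order from end to end of the path. This step's barrier is 20.7 kcal/mol and its reaction energy +8.3 kcal/mol. The saddle point in numbers: C8-S3 2.45 Å (bond order 0.23) and C5-S3 2.33 Å (bond order 0.29). At the saddle point the two breaking bonds have come 64% of their way on the mean; its class, 106 steps computed alike, has a median of 64%, with eight of ten from 59% to 67%: this step lies inside that span. These steps split at their median reaction energy, +12.3 kcal/mol: the less uphill half has its saddle points at a median of 63%, the other half at 65%: 2 points apart, the less uphill half the less far along, but step by step the tie is weak (a correlation of +0.47 between reaction energy and progress; under +0.50): in this class the two halves do not part clearly; this step is of the less uphill half. Taken class by class, 167 classes computed alike: the classes' saddle points lie at a median of 26% in the third with the most downhill median reaction energies (-107.9 kcal/mol to -35.0 kcal/mol), 39% in the middle third, 51% in the third at the uphill end (-7.8 kcal/mol to +38.4 kcal/mol); this step's class, at +12.3 kcal/mol, belongs to the last third; for related steps textbooks know this direction, the more downhill the earlier the saddle point, as the Hammond postulate. In this step's class the bonds have come within 5 points of the class's median in eight of ten or more of the steps: so much to allow for on a next step of the class. A basis as small as def2-SVP describes oxidised sulfur poorly. With the geometries unchanged, a better level, ωB97M-V/def2-TZVP, gives this step a barrier of 38.0 kcal/mol and a reaction energy of +19.9 kcal/mol. At ωB97M-V/def2-TZVP the median reaction energy for this step's class would be about +22 kcal/mol in place of +12.3 kcal/mol.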